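Bonds to account for in `Clc1cccc([C:5]2(c3cccc(Cl)c3)[N:2]=[N:9][CH2:4][S:1]2)c1>>Clc1cccc([C-:5](c2cccc(Cl)c2)[S+:1]=[CH2:4])c1.[N:2]#[N:9]`: C4-N9 and N2-C5 break. As drawn, from left to right, this step is a loss of dinitrogen from a 2,5-dihydro-1,3,4-thiadiazole to a reactive thiocarbonyl ylide, which goes on to a thiirane in the Barton-Kellogg olefination. The left side is one molecule built on a five-membered ring: C5, N2, N9, C4, S1, then back to C5. N2 and N9 are the two ring nitrogens, joined by a double bond. C4 is a methylene carbon between N9 and S1, and S1 is the ring sulfur, with single bonds to C4 and C5. C5 carries two aryl groups, alike as drawn: each is a chlorophenyl ring with its chlorine meta to the ring carbon bonded to C5. The right side has two molecules. One is dinitrogen, where N9-N2 is drawn as a triple bond and neither nitrogen has any other partner. The other is an open chain of C4, S1 and C5, with the two aryl groups on C5. C4-S1 rises to a double bond, which makes C4 a methylene end. S1 carries a formal positive charge, and C5 carries a formal negative charge. The two charges cancel, so this product is neutral as drawn, like the reactant. No bond joins atoms that were apart on the left; what is new is the second bond of C4-S1 and the third bond of N9-N2. Each reaction energy is taken between the separate, relaxed molecules of the two sides; one set of geometries, optimised at B3LYP-D3(BJ)/def2-SVP, serves both levels; the comparison is of electronic energies in the gas phase. At M06-2X/def2-TZVP this step's reaction energy is -4.0 kcal/mol; at ωB97M-V/def2-TZVP it is 0.0 kcal/mol; the shift is +4.0 kcal/mol. For this class (31 counted steps), the same change of level shifts the reaction energy by +3.5 kcal/mol in the median, by +2.2 kcal/mol to +4.1 kcal/mol in eight of ten; among those counted, this step lies inside that span. With a further step of this class in hand, the estimate of the reaction energy at ωB97M-V/def2-TZVP is the value at M06-2X/def2-TZVP plus 3.5 kcal/mol, with a margin of 1.3 kcal/mol (how far that span reaches from its median); that margin is on the change of level alone. On this step: -4.0 kcal/mol plus 3.5 kcal/mol gives -0.5 kcal/mol; at ωB97M-V/def2-TZVP the calculation gives 0.0 kcal/mol, a gap of 0.5 kcal/mol, inside the margin.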